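The reaction as drawn is `CC[C@:2](C)([CH2:8][CH:4]=[CH2:5])[CH:9]=[CH2:6]>>CC/[C:2](C)=[CH:9]/[CH2:6][CH2:5][CH:4]=[CH2:8]`. I start with C2, a quaternary carbon with four different groups on it: a methyl, an ethyl, a vinyl group running through C9 to C6, and an allyl group running through C8 and C4 to C5. That makes C2 a stereocentre, and the reactant is drawn as one configuration. Now read along the chain from C5: you pass C4, C8, C2, C9 and C6, six carbons in a row with a double bond at each end. C5 and C6 are both methylene ends. C4 and C9 each carry one hydrogen, and C8 is a plain methylene next to C2. The central pair of the chain is C8 and C2, so the methyl and the ethyl group sit right on one of the two carbons of the bond that is going to break, though no bond to either group changes.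

A chemist who makes these things calls this pattern a Cope rearrangement. In the same step the new bond C5-C6 forms and C8-C2 breaks. The double bonds change places: C4-C8 rises to a double bond, C2-C9 rises to a double bond, C5-C4 drops to a single bond and C9-C6 drops to a single bond. One bond forms and one breaks, and at the transition state the reacting atoms form a ring of six atoms, a chair.

On the product side, C2 keeps its methyl and its ethyl and is now an alkene carbon, so the stereocentre is gone. C9 carries a chain of C6, C5 and C4, ending in the new methylene end C8. Both sides are pure hydrocarbons with two double bonds and no formal charge.

Energies are electronic, at B3LYP-D3(BJ)/def2-SVP; the barrier is counted from the minimum at the reactant end of the path; each number in a solvent rests on single points at the gas-phase geometries and is set against the gas phase; 0.5 kcal/mol or less counts as about the same. For this chair transition state the calculation finds a barrier of 30.1 kcal/mol in the gas phase. In acetonitrile the conductor-like model raises the barrier by 0.4 kcal/mol and SMD leaves it unchanged to the tenth of a kcal/mol: both count as about the same as in the gas phase. In toluene the conductor-like model raises the barrier by 0.2 kcal/mol and SMD lowers it by 0.3 kcal/mol: both count as about the same as in the gas phase. Between the two solvents in the conductor-like model the barrier differs by 0.2 kcal/mol, which counts as about the same. By charge is meant the IAO charge. The labelled atoms are the six carbons of the chain, C2, C4, C5, C6, C8 and C9, and at them C5-C6 forms, C8-C2 breaks, C4-C8 rises to a double bond, C2-C9 rises to a double bond, C5-C4 drops to a single bond and C9-C6 drops to a single bond. Signs aside, the labelled atoms bear about as much charge at the transition state as at the reactant end of the path. In every 100 steps computed alike whose labelled atoms bear about as much charge, signs aside, at the transition state, acetonitrile in the conductor-like model lowers the barrier in 51, raises it in 16 and leaves it about the same in 33: this step belongs to the 33 with about the same barrier; in SMD acetonitrile leaves this step's barrier about the same.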